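On seeing `c1cc(/[N:3]=[CH:2]/[C:1]2=[C:9]([CH3:7])CCCC2)co1>>c1cc([NH:3]/[CH:2]=[C:1]2/CCCC[C:9]2=[CH2:7])co1` the forecaster thought of one hydrogen moving within a single molecule.

The step drawn here, read from left to right, is a [1,5] sigmatropic shift of hydrogen from a methyl group, cis to the imine carbon and facing the lone pair of nitrogen, to the nitrogen of a 1-azadiene, giving a dienamine.

What the drawing gives, for later reference. H7 is one of the three hydrogens of the methyl group, and the methyl carbon C7 hangs on C9. C9 and C1 are the two alkene carbons of the carbocycle. C1 also carries C2, the imine carbon, and C2 is double-bonded to N3. N3 is attached to a carbon of the furan ring. The four ring methylene groups and the furan ring stay as drawn on both sides. Reading across the arrow, H7-C7 breaks and H7-N3 forms. C7-C9 rises to a double bond, which leaves a methylene on the ring. C9-C1 drops to a single bond. C1-C2 rises to a double bond, and C2-N3 drops to a single bond. Counting along the route of the hydrogen, C7, C9, C1, C2 and N3 make a chain of five atoms, with H7 going from one end to the other.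

The forecaster reasoned that this chain would have to flatten out of an extended shape. It reasoned that C7 would be an ordinary methyl donor with no polarizing group to assist the loss of its hydrogen. The forecaster thought the lone pair of N3 would help the new bond somewhat, and it thought the ring on nitrogen could spread out developing charge. The forecaster inferred a figure for the barrier from these points. The forecaster judged that trading the ring alkene and the imine for a terminal methylene and an enamine would cost energy. It concluded that the transition state should be central. It guessed a distance for each bond to H7, and it expected the hydrogen to stand closer to N3 than to C7.

Three items to check against the calculation, then: the height of the climb, the two distances to H7, and the look of the saddle point.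

Now the energies: what follows is free energy (low modes after Grimme, 1 atm) at ωB97M-V/def2-TZVP on geometries from B3LYP-D3(BJ)/def2-SVP in the gas phase, with each barrier counted from the reactant at its lowest located minimum, wherever nothing else is named. The surroundings get a quick check. The barrier, counted from the reactant at its lowest located minimum, moves by 0.4 kcal/mol on the way from the gas phase into the SMD (solvation model based on density) continuum model of acetonitrile, at B3LYP-D3(BJ)/def2-SVP, in electronic energy: the two values count as about the same. The barrier, counted from the reactant at its lowest located minimum, moves by 0.1 kcal/mol on the way from the gas phase into the SMD (solvation model based on density) continuum model of toluene, at B3LYP-D3(BJ)/def2-SVP, in electronic energy: the two values count as about the same.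

Then the height of the climb itself. The barrier in free energy (low modes after Grimme, 1 atm) above the reactant at its lowest located minimum in the gas phase, always with the saddle point and the minima on both sides as optimised at B3LYP-D3(BJ)/def2-SVP, comes to 25.9 kcal/mol at B3LYP-D3(BJ)/def2-SVP, 30.3 kcal/mol at B3LYP/6-31G(d), 29.3 kcal/mol at M06-2X/def2-TZVP, 25.3 kcal/mol at PBE0-D3(BJ)/def2-TZVP and 29.5 kcal/mol at ωB97M-V/def2-TZVP. The blind forecast of 33.0 kcal/mol for the barrier in free energy (low modes after Grimme, 1 atm) above the reactant at its lowest located minimum at ωB97M-V/def2-TZVP//B3LYP-D3(BJ)/def2-SVP in the gas phase proved 3.5 kcal/mol too high. Alongside the climb comes a 4.9 kcal/mol reaction energy between the reactant and the product, each at its lowest located minimum, in free energy (low modes after Grimme, 1 atm) at ωB97M-V/def2-TZVP//B3LYP-D3(BJ)/def2-SVP in the gas phase.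

At the saddle point itself, the calculation has a single imaginary frequency of 1792i cm-1. On the motion of that mode: of the stretching of the two forming and breaking bonds in the imaginary mode, H7-N3 makes up 51%.

Distances next. On the carbon side, the optimised structures pair H7-C7 measuring 1.10 Å at the reactant end of the path with H7-C7 measuring 1.41 Å at the transition state. The forecast of 1.42 Å for H7-C7 proved 0.01 Å too long, which counts as a hit. On the nitrogen side the pairing is H7-N3 measuring 1.01 Å at the product end of the path with H7-N3 measuring 1.30 Å at the transition state. The forecast of 1.28 Å for H7-N3 proved 0.02 Å too short, which counts as a hit.

For the look of the transition state, one convention: by bond order is meant the Wiberg bond order in the IAO basis, by charge the IAO charge, at B3LYP-D3(BJ)/def2-SVP. The two bonds to H7 stand at an H7-N3 bond order of 0.45 at the transition state and an H7-C7 bond order of 0.43. H7-N3 has covered 52% of the way to its product bond order, while H7-C7 has covered 55% of the way to its product bond order. Along the chain come a C7-C9 bond order of 1.33 and a C1-C2 bond order of 1.35. The same chain carries a C9-C1 bond order of 1.40 and a C2-N3 bond order of 1.47. The two forming and breaking bonds have made 53% of their change in bond order on average. The calculation also reports a synchronicity of 0.97 at the transition state. H7-C7 and H7-N3 are about equally far along at the transition state, and the path has a single stage. Final item, the position of the saddle point along the path: the blind forecast that the transition state would be central holds: the saddle point is central.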